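`[H]/[N:5]=[CH:6]/C=C.C=[N:7][C:2](=C)C`

The bonds to be made and broken link N5, C6, N7 and C2 in `[H]/[N:5]=[CH:6]/C=C.C=[N:7][C:2](=C)C>>C=C[CH:6]([N:7]=C)[NH:5][C:2](=C)C`. The bonds that change in this step: two carbon-nitrogen bonds form, a carbon-nitrogen bond breaks and a carbon-nitrogen double bond becomes a single bond; the members of its class, steps that start from two molecules, drawn from a public data set and recomputed here, share this pattern. The class takes in which changing bonds share an atom and leaves out all else in a structure; in size the members go up to 10 non-hydrogen atoms.

One molecule is a three-carbon imine with only hydrogen on its nitrogen: N5 carries one hydrogen and a double bond to C6, and C6 carries one hydrogen and a vinyl group. The other molecule is an imine as well, built on N7: a double bond joins N7 to a methylene carbon, and a single bond joins it to C2. C2 is an alkene carbon, with a methyl group and a double bond to a methylene end. Neither molecule has a ring or a formal charge as drawn. N7-C6 forms, C2-N5 forms, C2-N7 breaks, and C6-N5 drops to a single bond. At the saddle point N5, C6, N7 and C2 make a ring of four atoms. The product is an open chain: C6 bears both nitrogens on one carbon, alongside its hydrogen and vinyl group; N5 now bears C2; N7 bears C6 in place of C2.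

The two barriers told here count from the separated molecules; in this class two molecules meet at the saddle point; all at B3LYP-D3(BJ)/def2-SVP in the gas phase, the geometries and harmonic frequencies too. No vibration is ever at rest; what all of them keep at absolute zero is the zero-point energy, and its change enters the barrier. This step has an electronic barrier of 54.7 kcal/mol; with zero-point energy it stands at 55.2 kcal/mol: a correction of +0.5 kcal/mol. In the 102 steps counted for this class the median correction is +1.2 kcal/mol, four in five from +0.1 kcal/mol to +1.9 kcal/mol; this step's correction lies inside that range. With only the electronic barrier of a further step in hand: add 1.2 kcal/mol, keep 1.1 kcal/mol as margin; at least four of five counted steps lay inside. Checked on this step itself: 55.9 kcal/mol from the rule, 55.2 kcal/mol from the calculation, a distance of 0.7 kcal/mol, inside the margin.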